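In the reactant `[CH2:7]=[C:8](OC)[O:1][CH2:2][C:3]#[C:9]c1ccccc1OC`, C8 carries a methoxy group and O1 and is double-bonded to the methylene end C7. O1 links C8 to the methylene carbon C2, C2 is joined to the alkyne carbon C3, and the other alkyne carbon, C9, bears an aryl ring with an ortho methoxy group. The step as drawn is `COc1ccccc1[C:9]#[C:3][CH2:2][O:1][C:8](OC)=[CH2:7]>>COc1ccccc1[C:9]([CH2:7][C:8](OC)=[O:1])=[C:3]=[CH2:2]`. C7-C9 forms and O1-C2 breaks in the same step, C8-O1 rises to a double bond, C2-C3 rises to a double bond, C3-C9 drops to a double bond, and C7-C8 drops to a single bond. The step drawn here, read from left to right, is a propargyl Claisen-type [3,3]-sigmatropic rearrangement to an allene.

The forecaster expected the methoxy group on C8 to support that carbon as O1 loosened from C2. O1-C2 should therefore change ahead of C7-C9. The forecaster reasoned that the aryl group on C9 would favour this early cleavage too. The forecaster judged that neither fragment would become a free ion, and it concluded that the two changes would stay coupled in one stage. The forecaster argued that charge could flow only in an organised ring, and it expected a central transition state. The forecaster thought that the second oxygen donor on C8 would ease the climb. The alkyne should add a penalty on the way to the allene, and the forecaster judged that these two effects would balance at a single figure for the barrier.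

What follows is electronic energy at B3LYP-D3(BJ)/def2-SVP in the gas phase, with each barrier counted from the minimum at the reactant end of the path, wherever nothing else is named. By bond order is meant the Wiberg bond order in the IAO basis, by charge the IAO charge. The bonds to look at are C7-C9 and O1-C2. 4% of the way along the stretch of the path in which the bonds change, the electronic energy at B3LYP-D3(BJ)/def2-SVP in the gas phase lies 10.4 kcal/mol above the minimum at the reactant end of the path; C7-C9 measures 2.65 Å (bond order 0.05), O1-C2 measures 1.50 Å (0.84).

Where does the transition state lie? The transition state lies at 32% of the stretch of the path in which the bonds change. The blind forecast that the transition state would be central does not hold: the two forming and breaking bonds have made 35% of their change in bond order at the transition state, on average: by that measure (under 40% early, over 60% late) it is early; where it lies on the way, in per cent of the stretch, is another measure.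

How high is the saddle point? The calculation with the larger basis on the same geometry gives a barrier that comes to 22.9 kcal/mol above the minimum at the reactant end of the path, in electronic energy at ωB97M-V/def2-TZVP//B3LYP-D3(BJ)/def2-SVP in the gas phase. The path's own figure is a barrier that comes to 17.9 kcal/mol above the minimum at the reactant end of the path, in electronic energy at B3LYP-D3(BJ)/def2-SVP in the gas phase. The blind forecast of 25.0 kcal/mol for the barrier in electronic energy above the minimum at the reactant end of the path at B3LYP-D3(BJ)/def2-SVP in the gas phase was 7.1 kcal/mol too high.

Do C7-C9 and O1-C2 change together or one after the other? The blind forecast that O1-C2 would change before C7-C9 along the path holds: along the path C7-C9 lags behind O1-C2. At the transition state, O1-C2 is further along than C7-C9. O1-C2 reaches half of its change at 35% of the stretch of the path in which the bonds change; C7-C9 reaches half of its change at 53% of that stretch. Regarding the profile, the blind forecast that the path would run in one stage holds: the path runs in one stage.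

The next point again concerns C7-C9 and O1-C2. 52% of the way along the stretch of the path in which the bonds change, the electronic energy at B3LYP-D3(BJ)/def2-SVP in the gas phase lies 13.1 kcal/mol above the minimum at the reactant end of the path; C7-C9 measures 2.20 Å (bond order 0.47), O1-C2 measures 2.04 Å (0.24). From the point at 52% of that stretch the energy has 52.4 kcal/mol yet to fall to the minimum at the product end of the path. The step comes with a reaction energy of -39.3 kcal/mol between the minima at the two ends of the path, in electronic energy at B3LYP-D3(BJ)/def2-SVP in the gas phase.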